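Notes to self on the oxetane closure, forecast against calculation. The forecaster could see the two drawn reactants, the drawn product, the list of bonds that change, and the level and medium asked for. It could not see any energy, any length, any charge or any bond order. Everything it said had to come from the drawings.

The drawings first. The whole step is `C[C:7](O)=[O:4].N/[CH:6]=[CH:8]\N>>C[C:7]1(O)[O:4][CH:8](N)[CH:6]1N`. To fix names, partner A is `N/[CH:6]=[CH:8]\N`, which bears C6 and C8, and partner B is `C[C:7](=[O:4])O`, which bears O4 and C7. Partner A is an alkene with an amino group on each of its two carbons. Partner B has a carbonyl carbon that carries a methyl group and a hydroxyl group. In the product, four atoms sit in one ring: C7, O4, C8 and C6. C7-C6 forms and O4-C8 forms. C8-C6 drops to a single bond, and C7-O4 drops to a single bond. The reacting atoms make a ring of four at the transition state.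

Now the reasoning of the forecast. The forecaster reasoned that a four-membered closure of two double bonds should be orbitally unfavourable. It expected the amino groups to make the alkene carbons nucleophilic, and it expected the carbonyl carbon to be the electrophilic site. The forecaster reasoned that attack of C6 on C7 should come first. It expected the amino group on C8 to steady a growing positive charge there, while negative charge should gather on O4. The oxygen would swing over to C8 only afterwards, the forecaster thought. From this it guessed one forming bond to be already rather short at the saddle point, and it guessed the other to be still long. On the energy, the forecaster argued that the polarisation of the partners would relieve the unfavourable closure only in part, so the barrier should stay high. On the position, the forecaster judged that one advanced bond and one hardly started bond should average out to a central transition state.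

Then the calculation, geometry before energy. The saddle point shows lengths of 1.68 Å for C7-C6 and 2.34 Å for O4-C8 at the transition state. For reference, the calculation gives C7-C6 measuring 1.56 Å at the product end of the path and O4-C8 measuring 1.46 Å. A word on definitions: charges are IAO charges and bond orders are Wiberg bond orders in the IAO basis, at B3LYP-D3(BJ)/def2-SVP. For the two new bonds, the bond order of O4-C8 at the transition state, 0.17, is smaller than that of C7-C6, 0.73. In terms of progress, C7-C6 has made 79% of its change in bond order at the transition state, whereas O4-C8 has made 19% of its change in bond order. Averaged, on average the two forming bonds stand at 49% of their change in bond order. As for the sequence, along the path C7-C6 changes before O4-C8, and along the path the bonds change in one stage.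

The charges are what I want to remember next. On the oxygen the calculation gives a charge of -0.48 e on O4 at the reactant end of the path and a charge of -0.72 e on O4 at the transition state. On the alkene carbon that waits for the oxygen it gives a charge of -0.05 e on C8 at the reactant end of the path and a charge of 0.14 e on C8 at the transition state.

The orbitals say which direction of electron flow to think about: the gap from the HOMO of partner B to the LUMO of partner A at B3LYP-D3(BJ)/def2-SVP, 8.9 eV, is larger than the gap from the HOMO of partner A to the LUMO of partner B at B3LYP-D3(BJ)/def2-SVP, 5.1 eV.

How high is the saddle point? The convention first: the level is M06-2X/def2-TZVP//B3LYP-D3(BJ)/def2-SVP in the gas phase and the energies are given in electronic energy, unless something else is named; a barrier is counted from the separated molecules. The calculation gives a barrier of 38.1 kcal/mol in electronic energy above the separated molecules at M06-2X/def2-TZVP//B3LYP-D3(BJ)/def2-SVP in the gas phase. Checking the other functionals, the same saddle point gives a barrier in electronic energy above the separated molecules in the gas phase of 36.6 kcal/mol at B3LYP-D3(BJ)/def2-SVP, 36.9 kcal/mol at ωB97M-V/def2-TZVP and 38.1 kcal/mol at M06-2X/def2-TZVP. What does the climb consist of? According to the calculation, the 17.5 kcal/mol of electronic energy to distort partner A, the 37.7 kcal/mol of electronic energy to distort partner B and the electronic interaction energy of -18.6 kcal/mol between them add up to the barrier of 36.6 kcal/mol in electronic energy above the separated molecules at B3LYP-D3(BJ)/def2-SVP in the gas phase.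

Verdicts, item by item. On the carbon-carbon distance: the blind forecast of 2.02 Å for C7-C6 at the transition state came out 0.34 Å too long. On the carbon-oxygen distance: the forecast of 2.45 Å for O4-C8 came out 0.11 Å too long, which counts as a hit. On the position along the path: the blind forecast that the transition state would be central holds: this is a central transition state. On the height: the blind forecast of 33.0 kcal/mol for the barrier in electronic energy above the separated molecules at M06-2X/def2-TZVP//B3LYP-D3(BJ)/def2-SVP in the gas phase came out 5.1 kcal/mol too low.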